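The bonds to make and break can be read straight from `Clc1cccc([C:1]([CH:2]=[C:9]=[O:3])=[O:8])c1.C[C:4]#[CH:10]>>C[c:4]1[o:8][c:1](-c2cccc(Cl)c2)[cH:2][c:9](=[O:3])[cH:10]1`: O8-C4 and C9-C10 form, and none breaks.

As drawn, from left to right, this step is a [4+2] cycloaddition of an alpha-oxoketene with an alkyne to a 4H-pyran-4-one.

What are the two molecules? On the left you have the alpha-oxoketene `[O:3]=[C:9]=[CH:2][C:1](=[O:8])c1cccc(Cl)c1`. C9 is the central carbon of the ketene, doubly bonded to O3 on one side and to C2 on the other. C2 carries one hydrogen and links C9 to C1. C1 is a ketone carbon with O8 as its oxygen, and it bears a phenyl ring with chlorine in the meta position. The alkyne is propyne, `[CH:10]#[C:4]C`: C4 bears the methyl group, and C10 is the terminal carbon with its one hydrogen.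

Which atom goes to which? O8 bonds to C4, the alkyne carbon with the methyl group, and C9 bonds to C10, the alkyne carbon with the hydrogen. What do you get? You get `C[c:4]1[cH:10][c:9](=[O:3])[cH:2][c:1](-c2cccc(Cl)c2)[o:8]1`, a ring of six atoms; read round it, they are O8, C1, C2, C9, C10 and C4. Four of these come from the ketene molecule and two from propyne. O3 stays outside the ring, as the oxygen of the new ring ketone at C9.

Now take the bonds that survive but change. Write the ring with localised bonds and you can follow each one. O8-C1, the double bond of the ketone, drops to a single bond. C2-C9, a double bond of the ketene, drops to a single bond as well. C1-C2, a single bond in the reactant, rises to a double bond. C4-C10, the triple bond of propyne, is a double bond in the ring.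

What does the step carry at its reacting atoms? C1 bears the chlorophenyl ring and C4 the methyl group, so the ring oxygen O8 has an aryl-bearing carbon on one side and a methyl-bearing carbon on the other. C2 and C10 each bear one hydrogen, and they flank C9 with its oxygen O3.

A bond's progress is the share made of its change in Wiberg bond order from end to end of the path; the energies, electronic, in the gas phase, at B3LYP-D3(BJ)/def2-SVP, count from the complex of the two partners. 17.3 kcal/mol is the barrier, -58.3 kcal/mol the reaction energy. The saddle point has O8-C4 at 2.36 Å (bond order 0.11) and C9-C10 at 1.97 Å (bond order 0.40). There the two forming bonds have come 24% of their way on the mean; in its class, 244 steps computed alike, the median is 24% and eight of ten lie between 15% and 27%: this step lies inside that span. Cut in two at their median reaction energy, -58.4 kcal/mol, these steps part so: the more downhill half has its saddle points at a median of 23%, the other half at 25%: in this class the bonds have come less far at the saddle points of the more downhill steps; this step is of the less downhill half. Over 154 classes computed alike the classes' saddle points lie at a median of 26% in the most downhill third of the classes, by their median reaction energies (-108.0 kcal/mol to -35.0 kcal/mol), of 39% in the middle third and of 51% in the third at the uphill end (-10.0 kcal/mol to +38.3 kcal/mol); this step's class, at -58.4 kcal/mol, stands in the first third; for related steps textbooks know this direction, the more downhill the earlier the saddle point, as the Hammond postulate. Of every 100 steps of this step's class 0 have the bond in O8-C4's place further along at the saddle point, 67 the one in C9-C10's place, and in 33 the two are level or no call can be made; in this step C9-C10 is the further along. A next step of this step's class has 9 points to allow for around the class's median: eight of ten or more of its steps keep within that; less far the more downhill that next step is.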